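`[CH2:3]=[NH+:7][CH2-:8].C[C:6](C)=[CH:1]OC(F)(F)F`

Take a pencil, everyone, and draw the ring of five atoms in which the bonds change: C3, N7, C8, C1 and C6. Here is the reaction as drawn: `[CH2:3]=[NH+:7][CH2-:8].C[C:6](C)=[CH:1]OC(F)(F)F>>C[C:6]1(C)[CH2:3][NH:7][CH2:8][C@@H:1]1OC(F)(F)F`. The step drawn here, read from left to right, is a 1,3-dipolar cycloaddition of an azomethine ylide to an alkene.

Now read the structures with me. On the left you have a chain of three atoms: C3 is double-bonded to N7, which bears the positive charge and a hydrogen, and N7 is joined to C8, which bears the negative charge. The partner is an alkene: C6 carries two methyl groups, C1 carries one hydrogen and the trifluoromethoxy group, and C6 and C1 share the double bond. Now compare the two sides. Two bonds form, C3-C6 and C8-C1. C3-N7 drops to a single bond, C6-C1 drops to a single bond. On the right you see a five-membered ring in which N7 bears one hydrogen and no charge, C6 keeps its two methyl groups and C1 keeps the trifluoromethoxy group. The path we follow is the endo one, with trifluoromethoxy as the reference group.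

You need two conventions for the walk from the reactant end. Energies are given in electronic energy at B3LYP-D3(BJ)/def2-SVP in the gas phase and a barrier is counted from the complex of the two partners, unless something else is named. Charges are IAO charges and bond orders are Wiberg bond orders in the IAO basis.

Fix your eye on the gap between C3 and C6 and the gap between C8 and C1. 3% into the stretch of the path in which the bonds change, the electronic energy at B3LYP-D3(BJ)/def2-SVP in the gas phase stands at 4.6 kcal/mol above the complex of the two partners; C3-C6 is 2.92 Å long (bond order 0.05), C8-C1 is 2.85 Å long (0.05).

Where on the path does the transition state lie? The transition state is reached at 39% of the stretch of the path in which the bonds change. How high is that saddle point? The calculation gives a barrier of 8.1 kcal/mol at B3LYP-D3(BJ)/def2-SVP in the gas phase, in electronic energy, above the complex of the two partners. Beside it stands a barrier of 7.9 kcal/mol at ωB97M-V/def2-TZVP//B3LYP-D3(BJ)/def2-SVP in the gas phase, in electronic energy, above the complex of the two partners.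

How far have C3-C6 and C8-C1 come by then? Early or late is judged here by the bond orders: on average the two forming bonds have come 25% of their way at the transition state (early under 40%, late over 60%), which makes it early; the place on the way, in per cent of the stretch, is a second measure. Which of the two has come further at that saddle point? C8-C1 and C3-C6 are about equally far along at the transition state. And over the whole stretch, do they change together or one after the other? Along the path C8-C1 and C3-C6 change together. Take each new bond in turn. C3-C6 reaches half of its change at 57% of the stretch of the path in which the bonds change, and C8-C1 reaches half of its change at 56% of that stretch. The path has a single stage.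

Now read the gaps at C3-C6 and C8-C1 once again. 96% into the stretch of the path in which the bonds change, the electronic energy at B3LYP-D3(BJ)/def2-SVP in the gas phase stands at 42.4 kcal/mol below the complex of the two partners; C3-C6 is 1.78 Å long (bond order 0.88), C8-C1 is 1.69 Å long (0.92). At 96% of that stretch the path is not yet at its end: the energy there lies 14.9 kcal/mol above the minimum at the product end of the path. For the whole step you get a -57.3 kcal/mol reaction energy at B3LYP-D3(BJ)/def2-SVP in the gas phase, in electronic energy, between the minima at the two ends of the path. For steps of this kind the more reliable ωB97M-V/def2-TZVP puts the reaction energy about 9 kcal/mol lower than B3LYP-D3(BJ)/def2-SVP does, which would make it about -66 kcal/mol for this step.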